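`[Pd+:2](<-[P:1](C)(C)C)([c:5]1c(cc([C@H]2c3c(C)nn(c3OS(=O)(=O)C2)-c2ccccc2F)cc1)C)<-[OH:4][B-:3](O)(O)[c:6]1sccc1`

Through the whole step, palladium keeps its aryl group at C5, a benzene ring with a methyl ortho to C5 and, para to C5, the stereocentre of a cyclic sulfonate fused to a pyrazole. That pyrazole carries a methyl and a fluorophenyl group on its nitrogen. P1 also stays on the metal, and O4 stays attached to both the metal and B3.

The step reads as follows: `[Pd+:2](<-[P:1](C)(C)C)([c:5]1c(cc([C@H]2c3c(C)nn(c3OS(=O)(=O)C2)-c2ccccc2F)cc1)C)<-[OH:4][B-:3](O)(O)[c:6]1sccc1>>[Pd:2]([c:5]1ccc([C@@H]2CS(Oc3n(nc(c23)C)-c2c(F)cccc2)(=O)=O)cc1C)([c:6]1cccs1)(<-[OH:4][B:3](O)O)<-[P:1](C)(C)C`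

In kind, the step is a transmetalation from boron to palladium. The drawing places a positive charge on palladium and a negative charge on B3, and both charges are gone at the end. B3 begins with its hydroxy oxygens, O4 among them, and a thienyl ring attached through C6, and this ring is the group that moves. The geometries and energies stem from a neural network potential, OrbMol v2. The phosphine is trimethylphosphine, bound through P1. The bond Pd2-C6 is completed, and C6-B3 is lost.

Where does C6 lie before the step: on boron alone, or already within reach of the metal? C6 already touches Pd2 at the start, though the drawing shows no bond between the two. Pd2-C6 goes from 2.33 Å before the step to 2.15 Å at the saddle point and to 2.05 Å after the step. C6-B3 is 1.66 Å before the step and 2.02 Å in the transition structure.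

Which atoms stand across the metal from one another at the top of the path? Around Pd2, C6 faces P1 and O4 faces C5 at the saddle. The angle C5-Pd2-O4 is 175° before the step, 173° at the transition state and 175° after the step. The angle C6-Pd2-O4 moves from 69° before the step to 79° at the saddle point and to 89° after the step. Pd2-P1 reads 2.27 Å at the transition state, against 2.23 Å before the step and 2.32 Å after the step.

What shape does B3 take as it gives up the ring and ends as boric acid held to the metal through O4? The total of the angles between the oxygens at B3 is 331° before the step, 344° at the saddle and 360° after the step.

The energies complete the account of the path. Values are gas-phase electronic energy, counted from the starting minimum, where nothing else is named. The step carries an 11.2 kcal/mol barrier in electronic energy and a free energy barrier of 10.4 kcal/mol at 298 K (low modes treated after Grimme). The path was followed from one initial conformer. The end minus the start comes to -0.2 kcal/mol in electronic energy, and the two count as level. The potential was trained to match ωB97M-V/def2-TZVPD. The free energy of the step at 298 K comes to -1.6 kcal/mol. Only this step of the coupling was computed, starting from the bound boronate.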